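The reaction as drawn, `C=C/[CH:9]=[CH:3]\[CH:5]=[CH:8]/[C:4](C)=[O:7]>>C=C[C@H:9]1[CH:3]=[CH:5][CH:8]=[C:4](C)[O:7]1`, has a vinyl group on C9 and a methyl group on C4, and C4 also carries the carbonyl oxygen O7. The step drawn here, read from left to right, is a 6 pi electrocyclic ring closure.

What is the reactant? It is one open chain, a methyl ketone at one end and a vinyl group at the other. From the vinyl group it runs through C9, C3, C5, C8 and C4 to O7. Its double bonds in this stretch lie at C9-C3, C5-C8 and C4-O7, and its single bonds at C3-C5 and C8-C4. C9, C3, C5 and C8 each bear one hydrogen, and C4 bears none. The double bond of the vinyl group has no labelled atom and stands outside the list of changes. Along C5-C8, the atoms C3 and C4 are drawn cis. Along C9-C3, the vinyl group and C5 are drawn cis as well. Neither structure has a formal charge, and each side of the arrow is one molecule.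

Which bonds change? One bond forms, and it is C9-O7, between the two ends of that stretch. C3-C5 rises to a double bond. C8-C4 rises to a double bond. C9-C3 drops to a single bond. C5-C8 drops to a single bond. C4-O7 drops to a single bond.

What is new in the product? `C=C[C@H:9]1[CH:3]=[CH:5][CH:8]=[C:4](C)[O:7]1` carries a new six-membered ring of five carbons and one oxygen. C9 now bears the ring oxygen, one hydrogen and the vinyl group, and it is drawn as a stereocentre of one configuration. C4 now bears the ring oxygen and the methyl group.

Counted from the reactant at its lowest located minimum; in this class one molecule passes through the saddle point; all at B3LYP-D3(BJ)/def2-SVP, geometries and harmonic frequencies too, as an ideal gas at 298.15 K and 1 atm. A Gibbs free energy of activation adds to the electronic barrier the changes in zero-point energy, thermal enthalpy and, times minus the temperature, entropy. 24.5 kcal/mol in electronic energy, 25.3 kcal/mol in free energy: a correction of +0.8 kcal/mol. One molecule keeps its translation and nearly all its rotation: the entropy term alone comes to +2.1 kcal/mol. 173 reactions of the class are counted: their median correction is +0.8 kcal/mol, and four of five run from 0.0 kcal/mol to +1.3 kcal/mol; here it lies inside that range. A margin of 0.8 kcal/mol around the electronic barrier plus 0.8 kcal/mol took in at least four in five of these reactions: keep it for a further reaction. Here: 25.3 kcal/mol by the sum, 25.3 kcal/mol by the calculation: 0.0 kcal/mol apart, inside the margin.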